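Start with what sits at the reacting atoms, as drawn: a cyano group and an amino group, both bonded to one and the same carbon. Here is the step: `N#C[CH2:3][NH2:9]>>N#C[CH-:3][NH3+:9]`. The bonds that change in this step: a hydrogen-nitrogen bond forms and a carbon-hydrogen bond breaks; the members of its class, steps that start from one molecule, drawn from two public data sets and recomputed here, share this pattern. For the class it counts which bonds change and which of them share an atom, nothing else in the molecule; no member has more than 9 non-hydrogen atoms. What do you have in the reactant? You have one neutral molecule built around the methylene carbon C3. On C3 you find the cyano group, the amino nitrogen N9 and two hydrogens. One of these two hydrogens is called H3 here, and that is the one to follow. The cyano group has its carbon bonded to C3 and a triple bond to its own nitrogen. And N9? It bears two hydrogens and no formal charge, and it is joined to C3 by a single bond. Which atoms take part in the change? You need three: C3, H3 and N9. Both changing bonds run to H3, and its two partners are direct neighbours. What is new in the product? C3-H3 breaks and the new bond N9-H3 forms. N9 now bears three hydrogens and a formal positive charge, and C3 bears one hydrogen and a formal negative charge. The two barriers are taken from the minimum at the reactant end of the path; one level serves throughout, B3LYP-D3(BJ)/def2-SVP in the gas phase, for geometries and harmonic frequencies too; in this class one molecule passes through the saddle point. To the electronic barrier is added the change in zero-point energy, the energy that a molecule's vibrations keep even at absolute zero. This step's barrier goes from 69.4 kcal/mol in electronic energy to 65.4 kcal/mol with zero-point energy: by -4.0 kcal/mol. Four in five of 197 counted steps of the class show a correction from -4.3 kcal/mol to -3.2 kcal/mol, median -3.7 kcal/mol; this step's correction lies inside that range. For a further step of the class: its electronic barrier less 3.7 kcal/mol, margin 0.6 kcal/mol: enough in at least four of five counted steps. Checked on this step itself: 65.7 kcal/mol from the rule, 65.4 kcal/mol from the calculation, a distance of 0.3 kcal/mol, inside the margin.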